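`CC(=O)O[C@:5]1(C)[CH2:4][CH:3]=[N:1]1>>CC(=O)O/[C:5](C)=[N:1]/[CH:3]=[CH2:4]`

`C[C@:5]1(c2ccc(Br)cc2)[CH2:4][CH:3]=[N:1]1>>C/[C:5](c1ccc(Br)cc1)=[N:1]\[CH:3]=[CH2:4]`

Each of the two reactions drawn here, read from left to right, is a four-electron ring opening of a 1-azetine.

Both reactants are azetines: four-membered rings of one nitrogen and three carbons that hold one carbon-nitrogen double bond. Around the ring the atoms run N1, C3, C4, C5 and back to N1. N1 and C3 share the double bond, C4 is a methylene carbon, and C5 is a saturated carbon with four single bonds, two of them inside the ring and one of the other two to a methyl group in both members. In each reaction C4-C5 breaks and the ring opens there, and no new bond joins atoms that were apart. C4-C3 rises to a double bond, N1-C5 rises to a double bond, and C3-N1 drops to a single bond. The one group that differs stands on C5, an atom that loses a ring bond: the acetoxy member carries an acetoxy group there, joined to C5 through oxygen, and the 4-bromophenyl member carries a 4-bromophenyl group, joined through a ring carbon of the arene. Each product is an open chain with a vinyl group on N1, made up of C3 and C4, and an imine carbon C5 that keeps both of its substituents.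

A gap is called only where it is larger than 1.0 kcal/mol; one set of geometries, from the gas phase, serves both media; the two barriers have one kind of zero: the reactant at its lowest located minimum; the kind of energy and the level stay the same throughout: electronic energy, at B3LYP-D3(BJ)/def2-SVP.

In the gas phase the barrier is 28.8 kcal/mol for the acetoxy member and 30.5 kcal/mol for the 4-bromophenyl member; the acetoxy member's is the lower by 1.7 kcal/mol.

The acetoxy member comes to a barrier of 30.1 kcal/mol in a conductor-like polarizable continuum model of acetonitrile, the 4-bromophenyl member to one of 31.0 kcal/mol; with 0.9 kcal/mol between the two, the barriers are too close to call.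

The acetoxy member's barrier moves by +1.3 kcal/mol from the gas phase to the conductor-like model of acetonitrile, the 4-bromophenyl member's by +0.5 kcal/mol: the gap (the 4-bromophenyl member's barrier less the acetoxy member's) goes from +1.7 kcal/mol to +0.9 kcal/mol and so moves by 0.8 kcal/mol.

For the 399 pairs counted in this class, which 336 reactions make up, 0.4 kcal/mol is the median size of a barrier's move and 0.4 kcal/mol that of a gap's; eight of ten gaps move by 0.9 kcal/mol or less; where the gap is called in the gas phase, in 266 pairs, the order holds in the conductor-like model of acetonitrile in 248, turns in none and is too close to call in 18; the count holds this pair too.

Should a further pair of this class come up, the gap in the conductor-like model of acetonitrile is estimated as the gap in the gas phase, plus or minus 0.9 kcal/mol in eight cases of ten; a single barrier moves no further here than a gap: 0.4 kcal/mol in the median against 0.4 kcal/mol; what is counted is how the change of medium carries through a pair, not the error of the continuum model.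

This pair's gap moves by 0.8 kcal/mol, within the 0.9 kcal/mol that eight of ten keep; the pair's order, called in the gas phase, comes too close to call in the conductor-like model of acetonitrile.

How often such an estimate holds was counted on some computed cases of the class; for further cases it may hold less often.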